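The bonds to be made and broken in `CC(=O)[N-:1][N+:4](C)=[CH2:9].O=[N+]([O-])[CH:8]=[CH2:6]>>CC(=O)[N:1]1[N:4](C)[CH2:9][CH2:6][C@H:8]1[N+](=O)[O-]`: which are they, between which labelled atoms, and what sits at each reacting atom?

As drawn, from left to right, this step is a 1,3-dipolar cycloaddition of an azomethine imine to an alkene.

Two bonds form, C9-C6 and N1-C8, and each of them joins one molecule to the other. No bond breaks outright: C9-N4 drops to a single bond, and C6-C8 drops to a single bond. The nitrogen-nitrogen bond is single as drawn on both sides and stays in place.

Both reactants are neutral overall. In `[CH2:9]=[N+:4](C)[N-:1]C(C)=O` the three-atom unit runs from N1 through N4 to C9. N1 is the formally negative end; it is bonded to N4 and carries an acetyl group. N4 is the formally positive centre; it carries a methyl group and holds the double bond to C9. C9 is a methylene end with two hydrogens and no other substituent.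

In `[CH2:6]=[CH:8][N+](=O)[O-]` the double bond links C6 and C8. C6 is a methylene end with two hydrogens. C8 carries one hydrogen and the nitro group, attached through the nitro nitrogen. The acetyl group and the nitro group take part in neither new bond and remain as substituents on N1 and C8.

What is new in `CC(=O)[N:1]1[C@H:8]([N+](=O)[O-])[CH2:6][CH2:9][N:4]1C` is a saturated five-membered ring of N1, N4, C9, C6 and C8. The formal charges on N1 and N4 are gone, the nitro group keeps its own pair of formal charges, and C8 is now a stereocentre bearing the nitro group, one hydrogen, N1 and C6.

Electronic energies in the gas phase, barriers from the complex of the two partners; both levels on geometries from B3LYP-D3(BJ)/def2-SVP. The two molecules first bind to a complex that lies 10.8 kcal/mol below them at B3LYP-D3(BJ)/def2-SVP; the saddle point lies above that complex and 3.4 kcal/mol below the separated molecules: hence the barriers here count from the complex. One caution: in a basis of this size each partner borrows the other's basis functions once the two are close, which lowers the complex and the transition state by a few kcal/mol against the separated molecules (basis-set superposition). At B3LYP-D3(BJ)/def2-SVP this step's barrier is 7.4 kcal/mol, at ωB97M-V/def2-TZVP 11.4 kcal/mol: a move by +4.0 kcal/mol. Among the 133 steps of its class computed alike the median move is +3.7 kcal/mol; between +2.5 kcal/mol and +4.4 kcal/mol lie eight of ten: this step lies inside that span. In eight of ten or more of these steps the class's median, added to the barrier at B3LYP-D3(BJ)/def2-SVP, gave the barrier at ωB97M-V/def2-TZVP to within 1.2 kcal/mol: on a next step of the class computed alike allow for that much. This step's own sum, 11.1 kcal/mol, misses its barrier at ωB97M-V/def2-TZVP by 0.3 kcal/mol: within the allowance; taken as it is, the barrier at B3LYP-D3(BJ)/def2-SVP misses that at ωB97M-V/def2-TZVP by 4.0 kcal/mol; this step is one of the 133 steps counted.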